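In the reactant `C[B@H-:9](Cc1ccccc1)[N+:7](C)=[CH2:5]`, boron B9 carries a methyl group, a benzyl group and the hydrogen H9, and a single bond joins it to nitrogen N7. N7 carries a methyl group of its own and is double-bonded to C5, a methylene end with two hydrogens and no other substituent. The drawing places a formal negative charge on B9 and a formal positive charge on N7, neighbouring atoms of one neutral molecule. The hydrogen and the carbon that react are not bonded neighbours: H9 sits on B9, C5 sits on N7, and B9 and N7 are bonded to each other, which gives the chain of four atoms H9, B9, N7, C5. In the reaction H9 migrates from boron to carbon: B9-H9 breaks, the new bond H9-C5 forms, and C5-N7 drops to a single bond. In the product `C[B:9](Cc1ccccc1)[N:7](C)[CH3:5]`, C5 now bears three hydrogens, making a second methyl group on N7, while B9 has three bonds and no hydrogen, and neither B9 nor N7 has a formal charge.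

Of this reaction's class 57 reactions are computed by us and summarised on a card (the numbers of one class's reactions, counted together); each is, as drawn, a hydride shift from boron to carbon in the Lewis adduct of a borane and an imine; they all start from the adduct of borane, dimethylborane, or another borane with a hydrogen on boron, and the N-methylimine of cyclobutanone, an imine of formaldehyde, an imine of acetone, or an N-methyl ketimine with two identical carbon groups on the imine carbon, and have their barrier counted from that adduct, not from the free reactants. Electronic energies throughout, at ωB97M-V/def2-TZVP//B3LYP-D3(BJ)/def2-SVP in the gas phase; barriers are measured from the minimum at the reactant end of the path. The card's median barrier is 25.1 kcal/mol, and eight of ten of its barriers lie between 20.9 kcal/mol and 28.8 kcal/mol. The card checks itself: one member is left out and estimated by the median of the rest, and so each in turn; the mean miss is 2.6 kcal/mol, and for 49% of the members the estimate comes within two kcal/mol. Made without this reaction, the estimate is 25.0 kcal/mol. The barrier that the calculation finds for this reaction is 28.9 kcal/mol. That lies at the upper edge of the span of the card's middle eight tenths, within 0.1 kcal/mol of that end. Estimate and calculation lie 3.9 kcal/mol apart, the estimate too low; on the mean the card errs by 2.6 kcal/mol, so this miss is the larger. At the saddle point, for H9-C5 the card's middle eight tenths run from 1.88 Å to 1.99 Å, the card's estimate is 1.93 Å, the calculated length 1.92 Å; for B9-H9 the card's middle eight tenths run from 1.25 Å to 1.27 Å, the card's estimate is 1.26 Å, the calculated length 1.27 Å.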